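Bonds to make and break in `C=C(O)[C:4](C[CH:2]([OH:6])[CH3:9])=[O:7]>>C=C(O)[C:4](C[CH:2]=[O:6])([OH:7])[CH3:9]`: C9-C4 and O7-H6 form, C2-C9 and O6-H6 break. The steps classed with this one are steps that start from one molecule, taken from two public data sets and computed anew; they share one pattern of bonds with it: a carbon-carbon bond forms, a hydrogen-oxygen bond forms, a carbon-carbon bond breaks, a hydrogen-oxygen bond breaks, a carbon-oxygen single bond becomes a double bond and a carbon-oxygen double bond becomes a single bond. In the steps of one class the same bonds change and the same ones share an atom; the members have at most 10 non-hydrogen atoms.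

The reactant `C=C(O)[C:4](=[O:7])C[CH:2]([CH3:9])[OH:6]` is an open chain with no ring as drawn. C4 is a ketone carbon, double-bonded to O7. It carries a hydroxyvinyl group, with the enol hydroxyl on the carbon attached to C4, and a methylene carbon that links it to C2. C2 is a secondary alcohol carbon: it bears O6, with H6 on that oxygen, the methyl carbon C9, one hydrogen and the same methylene link. The methyl carbon C9 passes from C2 to C4, and H6 passes from O6 to O7. C2-O6 rises to a double bond and C4-O7 drops to a single bond. At the saddle point the reacting atoms H6, O6, C2, C9, C4 and O7 form a ring of six atoms. The product `C=C(O)[C:4]([CH3:9])([OH:7])C[CH:2]=[O:6]` is new in two places: C2 is now an aldehyde carbon, with one hydrogen and the double bond to O6, and C4 is a tertiary alcohol carbon bearing the hydroxyl oxygen O7, the methyl carbon C9, the hydroxyvinyl group and the methylene link.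

Gas phase, electronic energies, barriers from the minimum at the reactant end of the path; the geometries come from B3LYP-D3(BJ)/def2-SVP. The barrier of this step: 67.1 kcal/mol at B3LYP-D3(BJ)/def2-SVP; 72.8 kcal/mol at ωB97M-V/def2-TZVP; the move, +5.7 kcal/mol. The 178 steps of its class computed alike show +4.3 kcal/mol in the median for that change, eight of ten between +1.9 kcal/mol and +7.0 kcal/mol: this step lies inside that span. Take the barrier at B3LYP-D3(BJ)/def2-SVP of a next step computed alike and add the median of its class; the barrier at ωB97M-V/def2-TZVP should lie within 2.7 kcal/mol of that: of the steps counted, eight of ten or more bear that out. If nothing is added, this step's barrier at B3LYP-D3(BJ)/def2-SVP is 5.7 kcal/mol off the one at ωB97M-V/def2-TZVP; the class's median added gives a sum of 71.4 kcal/mol, 1.4 kcal/mol away: within the allowance. This step is itself among the 178 steps counted.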